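`CC(C)[N:5]=[N+:2]=[N-:1].COC[C:7](C)=[CH2:4]`

Five atoms make up the ring in which the bonds change: N5, N2 and N1 of the azide chain, C4 and C7 of the alkene. The reaction as drawn is `CC(C)[N:5]=[N+:2]=[N-:1].COC[C:7](C)=[CH2:4]>>COC[C@:7]1(C)[N:5](C(C)C)[N:2]=[N:1][CH2:4]1`. As drawn, from left to right, this step is a 1,3-dipolar cycloaddition of an azide to an alkene.

N5 carries the isopropyl group and stands at one end of the chain, N1 stands at the other end, and N2 sits between them. In the drawn azide N2 bears a formal positive charge and N1 a formal negative charge; the drawn ring bears neither. C7 carries a methyl group and a methoxymethyl group, and C4 is the methylene end of the double bond. The ether oxygen and the isopropyl carbons stand outside the ring of reacting atoms.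

Two bonds form: N5-C7 and N1-C4. C7-C4 drops to a single bond, and N5-N2 drops to a single bond as well. N2-N1 is drawn as a double bond on the right-hand side. The molecule drawn there holds a five-membered ring of three nitrogens in a row and two carbons. C7 has four different neighbours in that ring: the methyl group, the methoxymethyl group, N5 and C4.

Throughout, by bond order is meant the Wiberg bond order in the IAO basis. From here on, energies are given in electronic energy at B3LYP-D3(BJ)/def2-SVP in the gas phase and a barrier is counted from the complex of the two partners, unless something else is named. Now look at N5 with C7 and at N1 with C4 in the calculation: 3% of the way along the stretch of the path in which the bonds change, the electronic energy at B3LYP-D3(BJ)/def2-SVP in the gas phase lies 9.7 kcal/mol above the complex of the two partners; N5-C7 measures 2.51 Å (bond order 0.05), N1-C4 measures 2.64 Å (0.06).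

Where does the transition state lie on the way? The transition state comes at 44% of the stretch of the path in which the bonds change.

How far have the two new bonds come at that point? The two forming bonds have made 35% of their change in bond order at the transition state, on average: by that measure (under 40% early, over 60% late) it is early; where it lies on the way, in per cent of the stretch, is another measure. Along the path the bonds change in one stage.

How high does the transition state stand? The climb to it comes out as an 18.2 kcal/mol barrier above the complex of the two partners, in electronic energy at B3LYP-D3(BJ)/def2-SVP in the gas phase. Beside it stands a 23.0 kcal/mol barrier above the complex of the two partners, in electronic energy at ωB97M-V/def2-TZVP//B3LYP-D3(BJ)/def2-SVP in the gas phase.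

What do N5-C7 and N1-C4 measure near the far end of the stretch? 97% of the way along the stretch of the path in which the bonds change, the electronic energy at B3LYP-D3(BJ)/def2-SVP in the gas phase lies 11.2 kcal/mol below the complex of the two partners; N5-C7 measures 1.65 Å (bond order 0.85), N1-C4 measures 1.52 Å (0.97).

The path goes on beyond the point at 97% of that stretch: the energy there is still 11.2 kcal/mol above the minimum at the product end of the path. The step has a -22.4 kcal/mol reaction energy between the minima at the two ends of the path, in electronic energy at B3LYP-D3(BJ)/def2-SVP in the gas phase.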